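`COC(=O)[N-:6][N+:3](C)=[CH2:7].c1csc([C:5]#[CH:2])c1`

C7-C2 and N6-C5 are the two bonds to make in `COC(=O)[N-:6][N+:3](C)=[CH2:7].c1csc([C:5]#[CH:2])c1>>COC(=O)[N:6]1[N:3](C)[CH2:7][CH:2]=[C:5]1c1cccs1`. On the drawing, C7-N3 drops to a single bond, and C2-C5 goes from triple to double. The product, `COC(=O)[N:6]1[C:5](c2cccs2)=[CH:2][CH2:7][N:3]1C`, carries a five-membered ring. One molecule, `C=[N+](C)[N-]C(=O)OC`, stays the same in both reactions, and two alkynes meet it: `[CH:2]#[C:5]c1cccs1` and `[CH:2]#[C:5]COC`. The only thing swapped is the group on C5, 2-thienyl in one member and methoxymethyl in the other. C5 gains a bond in this reaction, which puts the change directly on a reacting atom. C2, its neighbour, gains the other new bond.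

What does the swap do to the barrier? Does it show up at N6-C5, the bond that lands on the carbon carrying the group, or at C7-C2, at the open end of the alkyne? Where does each reaction end up?

Here the level is ωB97M-V/def2-TZVP//B3LYP-D3(BJ)/def2-SVP in the gas phase, energies are told in electronic energy and a barrier is measured from the separated molecules, save where something else is named. In the calculation, going from the methoxymethyl member to the 2-thienyl member raises the barrier in electronic energy above the separated molecules at ωB97M-V/def2-TZVP//B3LYP-D3(BJ)/def2-SVP in the gas phase by 2.1 kcal/mol, from 4.7 kcal/mol to 6.8 kcal/mol.

Now the two transition states, taken one bond at a time. Charges are IAO charges and bond orders are Wiberg bond orders in the IAO basis, at B3LYP-D3(BJ)/def2-SVP. The bond to inspect is N6-C5, right at the swapped group. In the optimised structures, N6-C5 at the transition state of the methoxymethyl member, 2.38 Å, is shorter than that bond at the transition state of the 2-thienyl member, 2.57 Å. Then comes the other new bond, at the open end of the alkyne: C7-C2 at the transition state of the methoxymethyl member, 2.21 Å, is longer than that bond at the transition state of the 2-thienyl member, 2.17 Å. Which of the two new bonds has come further in the thienyl case? At the transition state of the 2-thienyl member, C7-C2 is further along than N6-C5.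

C2 is the carbon picking up C7, and its charge is worth reading: the charge on C2 at the transition state of the methoxymethyl member, -0.27 e, is more negative than that at the transition state of the 2-thienyl member, -0.24 e. For the other reacting atoms, the two members are about the same in the charge on C7, the charge on N6 and the charge on C5, all at the transition state. As for the place of the saddle point on the path, the transition state is early in both members.

Each reaction ends at the ring, and for that end point the reaction energy in electronic energy between the separate, relaxed molecules of the two sides at ωB97M-V/def2-TZVP//B3LYP-D3(BJ)/def2-SVP in the gas phase for the 2-thienyl member, -64.7 kcal/mol, is higher than that for the methoxymethyl member, -68.4 kcal/mol. Turning to the method behind the structures, the barrier in electronic energy above the separated molecules at B3LYP-D3(BJ)/def2-SVP in the gas phase for the methoxymethyl member, -0.5 kcal/mol, and that for the 2-thienyl member, -0.3 kcal/mol, are about the same.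

How does the barrier go with the N6-C5 distance in this pair?

In this pair the lower barrier in electronic energy above the separated molecules at ωB97M-V/def2-TZVP//B3LYP-D3(BJ)/def2-SVP in the gas phase goes with the shorter N6-C5 distance at the transition state.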